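The groups next to the metal come first, and then your question: how high is the barrier when this ruthenium hydride meets its ketone partner? Here is the step: `CC1(C)Cc2c(-c3nccs3)sc(SCCCO)c2[C:4](=[O:2])C1.[RuH:5]<-1<-2<-3<-4<-56(<-[NH2:6]CC[N]6S(=O)(c6ccc(C)cc6)=O)<-[c]6(C)[cH]1[c]2(C)[cH]3[c]4(C)[cH]56>>CC1(C)Cc2c(-c3nccs3)sc(SCCCO)c2[C@@H:4]([OH:2])C1.[Ru:5]<-1<-2<-3<-4<-56([N](S(c7ccc(C)cc7)(=O)=O)CC[NH:6]6)<-[c]6(C)[cH]1[c]5([cH]4[c]2([cH]63)C)C`

At the start Ru5 holds mesitylene and a tosylated ethylenediamine. H5 sits on Ru5 itself, and H6 sits on N6, which is bonded to Ru5. The step is the reduction of a carbonyl group by a ruthenium hydride and the amine bound beside it. As the drawing has it, C4-H5 and O2-H6 form, and Ru5-H5 and N6-H6 break. Behind energies and coordinates stands a neural network potential named OrbMol v2. At the start and at the end the two drawn molecules make up one complex. In the ketone, C4 belongs to a carbon ring fused to an aromatic sulfur ring, which also carries a second aromatic ring with nitrogen and sulfur, plus a sulfur-linked chain ending in an alcohol group. The aromatic ring on C4 faces the ring ligand of Ru5, and the opposite arrangement was not computed.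

The forecaster had the structures, the type of step, the method and a remark on the start, but no number. The forecaster reasoned that the ring ligand and the sulfonamide nitrogen pushed electrons towards Ru5 and made H5 fairly nucleophilic, while coordination made H6 acidic enough to reach O2 in the first minimum. It judged this an outer-sphere arrangement in which the ketone stayed off the metal. It expected a concerted but asynchronous transition state, with hydride transfer leading and charge separation kept modest. It reasoned that the electron-rich sulfur ring made C4 less electrophilic, and that a hindered ring carbon raised the barrier a little. It also weighed attractive contact between the aromatic ring and the ring ligand against some crowding from the methyls. It judged that losing the conjugation and the metal-hydride bond cost energy, that donation from the amido nitrogen and a hydrogen-bonded alcohol repaid much of it, and it expected a slightly uphill step with a roughly central to slightly late transition state.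

Now to what the calculation found, taking the geometry before the energies. At the saddle point the hydride lies nearer to carbon than to the metal but still bridges both, and the proton is on the move. Start with H5, the hydrogen travelling from metal to carbon. C4-H5 measures 1.23 Å in the transition structure, and at the saddle point Ru5-H5 stands at 1.90 Å. Then follow H6, the hydrogen travelling from nitrogen to oxygen. At the transition state O2-H6 reads 1.32 Å, and at the transition state N6-H6 stands at 1.18 Å. Two bonds that survive the step complete the picture. At the saddle point Ru5-N6 measures 2.08 Å, and O2-C4 measures 1.33 Å in the transition structure. The angles at the travelling hydrogens deserve a look as well. The angle Ru5-H5-C4 measures 152° in the transition state, and at the saddle point the angle N6-H6-O2 comes to 167°. No bond lengths are given for the start and the end, as too few were checked. Set the forecast beside these lengths. The guess for C4-H5 at the transition state, 1.50 Å, lay 0.27 Å too long, and for Ru5-H5 at the saddle the forecast came to 1.75 Å, 0.15 Å too short.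

Your question about the barrier comes next. OrbMol v2 aims to copy ωB97M-V/def2-TZVPD, and a small network taught at this level on similar steps corrected the electronic energies. The path runs through to the alcohol, and it is less sure that no ion pair, with the hydride alone moved, lies on the way behind a saddle point of its own. Energies are gas-phase electronic energy, measured from the first minimum. The step climbs to a saddle point 24.3 kcal/mol above the start. Only one starting arrangement and conformer of the partners was followed. On the barrier the forecaster said 10.0 kcal/mol, which is 14.3 kcal/mol too low. Then compare the two ends. Counted from the start, the final form is 11.7 kcal/mol higher. On the end minus the start the forecaster named 3.0 kcal/mol, which is 8.7 kcal/mol too low. A last note for your reading of these energies. The electronic energies include no zero-point energy, and a hydrogen moves in this step.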